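In `Clc1cccc([C:1]([CH:10]=[C:9]=[O:8])=[O:4])c1.C[C:7]#[C:3]C>>C[c:7]1[o:4][c:1](-c2cccc(Cl)c2)[cH:10][c:9](=[O:8])[c:3]1C`, the bonds that have to be made are O4-C7 and C9-C3, and none of the bonds as drawn is cut outright. As drawn, from left to right, this step is a [4+2] cycloaddition of an alpha-oxoketene with an alkyne to a 4H-pyran-4-one. One partner, `[O:8]=[C:9]=[CH:10][C:1](=[O:4])c1cccc(Cl)c1`, is an open chain in which O4, C1, C10 and C9 are the four atoms that take part in the ring closure. C1 is a ketone carbon: it carries the oxygen O4 and a benzene ring, and that ring has a chlorine in the meta position relative to C1. C10 carries the single hydrogen of the chain. C9 is the ketene carbon, doubly bonded to both C10 and O8. The other partner, `C[C:7]#[C:3]C`, is an alkyne with a triple bond between C7 and C3 and one methyl group on each of these two carbons. Its two ends are alike as drawn, and the labels tell them apart only by the atom that each one meets: C7 meets the oxygen O4, and C3 meets the ketene carbon C9. Within the chain, the double bonds shift: O4-C1 drops to a single bond, C1-C10 rises to a double bond, and C10-C9 drops to a single bond. The triple bond C7-C3 becomes a double bond. The product, `C[c:7]1[o:4][c:1](-c2cccc(Cl)c2)[cH:10][c:9](=[O:8])[c:3]1C`, holds a new six-membered ring of O4, C7, C3, C9, C10 and C1, with O4 as a ring oxygen between two carbons and C9 as a ring ketone carbon bearing O8. Gas phase, electronic energies, barriers from the separated molecules; the geometries come from B3LYP-D3(BJ)/def2-SVP. From M06-2X/def2-TZVP to ωB97M-V/def2-TZVP this step's barrier goes from 21.7 kcal/mol to 20.6 kcal/mol: by -1.1 kcal/mol. Among the 127 steps of its class computed alike the median move is -1.0 kcal/mol; between -1.6 kcal/mol and -0.3 kcal/mol lie eight of ten: this step lies inside that span. The barrier at M06-2X/def2-TZVP with the class's median added came within 0.7 kcal/mol of the barrier at ωB97M-V/def2-TZVP in eight of ten or more of these steps: allow for as much on a next step of the class. On this step itself 21.7 kcal/mol with the median added gives 20.7 kcal/mol, 0.1 kcal/mol from the 20.6 kcal/mol at ωB97M-V/def2-TZVP: within that allowance; taken as it is, the barrier at M06-2X/def2-TZVP misses that at ωB97M-V/def2-TZVP by 1.1 kcal/mol; this step is one of the 127 steps counted.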